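Can you take me through this step from its structures, and then give me the numbers for its two sides?

Start with the groups at the reacting atoms, as the drawing has them: `[CH:9]#[N+:7][CH2-:2].C[C:6]#[C:3]c1ccc(F)cc1>>C[C:6]1=[C:3](c2ccc(F)cc2)[CH:9]=[N:7][CH2:2]1`.

The step drawn here, read from left to right, is a 1,3-dipolar cycloaddition of a nitrile ylide to an alkyne.

The ylide `[CH:9]#[N+:7][CH2-:2]` is a chain of three heavy atoms, with a formal positive charge on N7 at its centre and a formal negative charge on C2. At one end of the chain, C9 carries one hydrogen and a triple bond to N7. At the other end, C2 is a methylene end. The alkyne `C[C:6]#[C:3]c1ccc(F)cc1` has a substituent on each of its two carbons: C6 carries a methyl group and C3 carries a para-fluorophenyl group.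

The product `C[C:6]1=[C:3](c2ccc(F)cc2)[CH:9]=[N:7][CH2:2]1` is a single uncharged molecule, a five-membered ring made of C2, N7, C9, C3 and C6. Two bonds form. C9-C3 joins the hydrogen-bearing end of the ylide to the alkyne carbon that holds the aryl group, and C2-C6 joins the methylene end to the alkyne carbon that holds the methyl group. As drawn, no bond is gone entirely. C3-C6, a triple bond in the alkyne, is a double bond in the ring, and the carbon-nitrogen triple bond of the ylide is a double bond in the ring as well. The formal charges on N7 and C2 are absent from the product side.

The level is B3LYP-D3(BJ)/def2-SVP in the gas phase, for geometries and harmonic frequencies too; throughout this class two molecules become one; the two reaction energies told here are taken between the separate, relaxed molecules of the two sides, as the product side's energy less the reactant side's; free energies are for ideal gases at 298.15 K, each species at 1 atm.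

This step's reaction energy: -89.1 kcal/mol in electronic energy, -68.8 kcal/mol in free energy; the correction is +20.3 kcal/mol.

The entropy term alone comes to +16.0 kcal/mol: the product is one molecule where two moved and turned freely, and that motion is now vibration; the remaining +4.3 kcal/mol of the correction comes from zero-point energy and thermal enthalpy.

Across all classes, over 22,021 computed steps in which two molecules become one (none larger than 28 non-hydrogen atoms), the middle one of the corrections is +18.1 kcal/mol; four in five stay between +16.1 kcal/mol and +19.7 kcal/mol; a step of an unknown class can go by this: add 18.1 kcal/mol to its electronic reaction energy, give or take 2.0 kcal/mol. That margin comes from the classes counted, most of them cycloadditions, and does not hold for every class: many steps that join two molecules add only about 15 kcal/mol.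

The 296 steps counted for this class have their median correction at +19.5 kcal/mol, and four in five of the corrections lie between +18.7 kcal/mol and +20.5 kcal/mol; this step lies inside that range.

On a further step of the class the estimate of the reaction energy in free energy is its electronic reaction energy plus 19.5 kcal/mol, give or take 1.0 kcal/mol, that range's farthest reach from its median; such a margin covers the correction alone and says nothing of how accurate either reaction energy is.

On this step the coarser rule gives -71.0 kcal/mol against -68.8 kcal/mol computed: 2.2 kcal/mol apart, outside the coarser rule's margin of 2.0 kcal/mol.

Worked with the class's median, -89.1 kcal/mol plus 19.5 kcal/mol comes to -69.6 kcal/mol, 0.8 kcal/mol from the computed -68.8 kcal/mol, inside the class's margin of 1.0 kcal/mol; the nearer estimate is the class's.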